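In which of its two orientations does `CC[CH:5]=[N+:9]=[N-:2]` add to `[CH:6]#[C:3]C(F)(F)F` over the lower barrier, and what do the two transition states look like?

Two bonds have to form, and neither orientation breaks one outright. C5 must make a new carbon-carbon bond and the end nitrogen N2 a new nitrogen-carbon bond, each to one of the two carbons of the triple bond, C3 and C6. Meanwhile C5-N9 drops to a single bond and C3-C6 drops to a double bond. N9-N2 is drawn double on both sides. The labelled partners, `CC[CH:5]=[N+:9]=[N-:2]` and `FC(F)(F)[C:3]#[CH:6]`, tell the two alkyne carbons apart: C3 carries the trifluoromethyl group and C6 a hydrogen, while C5 carries the ethyl group and a hydrogen.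

That is the fork. On the substituted carbon at carbon path, C5-C3 and N2-C6 form, as in `CC[CH:5]=[N+:9]=[N-:2].FC(F)(F)[C:3]#[CH:6]>>CC[C@H:5]1[N:9]=[N:2][CH:6]=[C:3]1C(F)(F)F`. The ethyl group and the trifluoromethyl group then stand on neighbouring ring atoms of `CC[C@H:5]1[N:9]=[N:2][CH:6]=[C:3]1C(F)(F)F`. On the substituted carbon at nitrogen path, C5-C6 and N2-C3 form, as in `CC[CH:5]=[N+:9]=[N-:2].FC(F)(F)[C:3]#[CH:6]>>CC[C@H:5]1[N:9]=[N:2][C:3](C(F)(F)F)=[CH:6]1`. In `CC[C@@H:5]1[CH:6]=[C:3](C(F)(F)F)[N:2]=[N:9]1` the ring carbon C6, with its hydrogen, stands between C5 and C3, and C3 is joined to N2. Each product ring holds five atoms: C5, N9, N2, C3 and C6.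

On both paths the reacting atoms at the transition state form a ring of five atoms. What do the two new bonds look like at each of these structures? How high is each barrier? And what sets the two transition states apart?

The bonds need a scale, and the bond orders are of Wiberg's kind, in the IAO basis, at B3LYP-D3(BJ)/def2-SVP.

Take the path that joins C3 to C5. The optimised structure has 2.29 Å for C5-C3 and 2.36 Å for N2-C6 at the transition state of the substituted carbon at carbon path. On the way to the ring, C5-C3 stands at 26% of its change in bond order, and N2-C6 stands at 21% of its change in bond order.

Now take the path that joins C3 to N2. Here the optimised structure has 2.26 Å for C5-C6 and 2.40 Å for N2-C3 at the transition state of the substituted carbon at nitrogen path. Of the change that each new bond has to make, C5-C6 stands at 28% of its change in bond order, and N2-C3 stands at 18% of its change in bond order.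

Next come the barriers. Both paths start from the same two molecules, and barriers are counted from the separated molecules; unless something else is named they are given in electronic energy, in the gas phase, at ωB97M-V/def2-TZVP//B3LYP-D3(BJ)/def2-SVP. For the two orientations the calculation finds that going from the substituted carbon at carbon path to the substituted carbon at nitrogen path raises the barrier in electronic energy above the separated molecules at ωB97M-V/def2-TZVP//B3LYP-D3(BJ)/def2-SVP in the gas phase by 2.0 kcal/mol, from 6.6 kcal/mol to 8.6 kcal/mol.

The opening question now has its answer: the substituted carbon at carbon path is favoured over the substituted carbon at nitrogen path, of the paths computed.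

Where do the two saddle points stand on their paths? The transition state is early in both paths.

And what lies beyond them, once the ring has closed? For the two products, the reaction energy in electronic energy between the separate, relaxed molecules of the two sides at ωB97M-V/def2-TZVP//B3LYP-D3(BJ)/def2-SVP in the gas phase on the substituted carbon at nitrogen path, -63.7 kcal/mol, is higher than that on the substituted carbon at carbon path, -64.9 kcal/mol.

A last comparison concerns the same two transition states: the barrier in electronic energy above the separated molecules at B3LYP-D3(BJ)/def2-SVP in the gas phase on the substituted carbon at carbon path, 2.6 kcal/mol, is lower than that on the substituted carbon at nitrogen path, 5.8 kcal/mol.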